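In `CC(C)[C:7](=[CH2:6])[N-:1][N+:5]#[C:9]C>>CC(C)[C:7]1=[N:1][N:5]=[C:9](C)[CH2:6]1` the one bond that has to be made is C9-C6, and none has to break. The step drawn here, read from left to right, is a 1,5-electrocyclisation of an N-vinyl nitrile imine.

Everything else is a redrawing of the same skeleton. N1-C7 rises to a double bond. C7-C6 drops to a single bond. C9-N5 drops to a double bond. N1-N5 is drawn as a single line on both sides of the arrow, so any change there has to come from the calculation and cannot be read off the drawing.

Now the substituents. C6 is a bare methylene end with two hydrogens. C9 carries the methyl group. The isopropyl group stands on C7, an inner atom of the chain C6, C7, N1, N5, C9. The formal minus sits on N1 and the formal plus on N5, and the drawn product carries neither. The product ring has five atoms.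

Open questions for this step. How close are the two closing carbons at the saddle point? How far has the new bond come, and where do the redrawn bonds stand by then? Does charge shift on either closing carbon? How high is the climb, and where does it end?

By bond order is meant the Wiberg bond order in the IAO basis, by charge the IAO charge, at B3LYP-D3(BJ)/def2-SVP.

Start with the new bond. The optimised saddle point has a C9-C6 distance of 2.40 Å at the transition state, and the product end has a C9-C6 distance of 1.50 Å at the product end of the path. In bond order, the saddle point shows C9-C6 with a bond order of 0.33 at the transition state. In terms of progress, C9-C6 stands at 27% of its change in bond order.

Where does that place the saddle point between reactant and product? The saddle point is early.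

Next, the bonds around C7: the same structure has N1-C7 with a bond order of 1.33 at the transition state and C7-C6 with a bond order of 1.52. Along the nitrogen part of the chain it shows C9-N5 with a bond order of 2.07 and N1-N5 with a bond order of 1.32.

On to the charges of the closing carbons. For C9 the calculation has a charge of 0.01 e on C9 at the reactant end of the path and a charge of 0.07 e on C9 at the transition state. For C6 it has a charge of -0.39 e on C6 at the reactant end of the path and a charge of -0.39 e on C6 at the transition state.

Is there any intermediate on the way across? The path runs in one stage.

Now the energies. Barriers are counted from the minimum at the reactant end of the path; unless something else is named they are given in free energy (low modes after Grimme, 1 atm), in the gas phase, at ωB97X-D/def2-SVP//B3LYP-D3(BJ)/def2-SVP.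

The climb to the saddle point comes out as a barrier in free energy (low modes after Grimme, 1 atm) above the minimum at the reactant end of the path at ωB97X-D/def2-SVP//B3LYP-D3(BJ)/def2-SVP in the gas phase that comes to 18.2 kcal/mol.

The step ends, in the calculation, at a reaction energy of -44.4 kcal/mol in free energy (low modes after Grimme, 1 atm) between the minima at the two ends of the path at ωB97X-D/def2-SVP//B3LYP-D3(BJ)/def2-SVP in the gas phase.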